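Take the reaction as drawn: `[N-:4]=[N+:6]=[O:2].CC(=O)[C:7]1=[CH:1]C(=O)C=CC1=O>>CC(=O)[C@@:7]12C(=O)C=CC(=O)[C@@H:1]1[O:2][N:6]=[N:4]2`. What sits on the reacting atoms? C7 carries an acetyl group, C1 carries a hydrogen, and each of the two has a ring carbonyl carbon as its other neighbour in the ring. The step drawn here, read from left to right, is a 1,3-dipolar cycloaddition of nitrous oxide to an alkene.

So what are the two molecules? Nitrous oxide is a chain of three atoms, N4, N6 and O2, with N6 in the middle. N6 has a double bond to each end, and it bears a formal positive charge, while N4 bears a formal negative charge. The other molecule is a benzoquinone with one acetyl group: a six-membered ring with two ketone carbonyl groups opposite each other and two carbon-carbon double bonds. One of these double bonds is C1-C7. The other joins the two remaining ring carbons that carry hydrogens and stays as drawn, as do the acetyl group and both ring carbonyl groups.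

Which end of the chain meets which carbon? The labels tell you: the oxygen end meets C1, the carbon with the hydrogen, and the nitrogen end meets C7, the carbon with the acetyl group. Two bonds form in this step, O2-C1 and N4-C7. In the same step, C1-C7 drops to a single bond, and O2-N6 drops to a single bond. At the saddle point the reacting atoms form a ring of five atoms.

And what is new in the product? A ring runs through C1, O2, N6, N4 and C7, and it shares C1-C7 with the six-membered ring. C1 and C7 each now bear four single bonds, and N4 and N6 carry no formal charge.

Both barriers count from the separated molecules, at B3LYP-D3(BJ)/def2-SVP, with geometries and harmonic frequencies of that level, as ideal gases at 298.15 K and 1 atm each; in this class two molecules meet at the saddle point. From electronic to Gibbs free energy a barrier adds three changes: zero-point energy, thermal enthalpy, and entropy times minus the temperature. A correction of +12.1 kcal/mol leads from 24.6 kcal/mol in electronic energy to 36.7 kcal/mol in free energy. Two molecules become one unit at the saddle point, so free motion turns into vibration: the entropy term alone comes to +12.4 kcal/mol. 76 reactions of the class are counted: their median correction is +12.0 kcal/mol, and four of five run from +11.7 kcal/mol to +12.3 kcal/mol; here it lies inside that range. Adding 12.0 kcal/mol to the electronic barrier of each of these reactions gave the one in free energy to within 0.3 kcal/mol in at least four cases in five: the margin to keep. For this reaction the sum is 36.6 kcal/mol, the computed barrier 36.7 kcal/mol: a gap of 0.1 kcal/mol, inside the margin.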